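The drawing sets out the atoms that react and the groups around them: `CO[C:1]([O:6][C@H:5]([Si](C)(C)C)[CH:7]=[CH2:4])=[CH2:3]>>CO[C:1](=[O:6])[CH2:3][CH2:4]/[CH:7]=[CH:5]\[Si](C)(C)C`. On the left, C1 carries a methoxy group and O6, and it is double-bonded to the methylene end C3. O6 is joined to C5, which bears a trimethylsilyl group and a hydrogen. C5 is also joined to C7, and the double bond of C7 ends in the methylene carbon C4.

Now set the two sides against each other. C3-C4 forms and O6-C5 breaks. C1-O6 rises to a double bond, which gives the ester group on the right, and C5-C7 rises to a double bond, which puts the trimethylsilyl group on an alkene carbon. C3-C1 drops to a single bond, and so does C7-C4.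

As drawn, from left to right, this step is a Claisen-type [3,3]-sigmatropic rearrangement of an allyl vinyl or allyl aryl ether, sulfide or amine.

The saddle point and the minima on both sides of it were optimised at B3LYP-D3(BJ)/def2-SVP. Every other level here is a single point on those geometries. At the saddle point the reacting atoms form a ring of six atoms, in the chair shape.

What does it cost to reach this saddle point, and how much does the answer depend on the level? How far do the levels stand apart for the energy of the whole step?

Unless the sentence names something else, read every energy as electronic energy at B3LYP-D3(BJ)/def2-SVP in the gas phase and every barrier as measured from the reactant at its lowest located minimum.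

Start with the barrier at the level of the optimisation, where the calculation finds a barrier of 19.4 kcal/mol at B3LYP-D3(BJ)/def2-SVP in the gas phase, in electronic energy, above the reactant at its lowest located minimum. A single point on the optimised structures yields a barrier of 22.4 kcal/mol at B3LYP/def2-SVP//B3LYP-D3(BJ)/def2-SVP in the gas phase, in electronic energy, above the reactant at its lowest located minimum. The remaining level brings a barrier of 25.6 kcal/mol at M06-2X/6-31G(d)//B3LYP-D3(BJ)/def2-SVP in the gas phase, in electronic energy, above the reactant at its lowest located minimum.

Now the whole step, from the reactant to the product with its ester group. The level of the optimisation yields a reaction energy of -39.4 kcal/mol at B3LYP-D3(BJ)/def2-SVP in the gas phase, in electronic energy, between the reactant and the product, each at its lowest located minimum. Next in the same order stands a reaction energy of -39.6 kcal/mol at B3LYP/def2-SVP//B3LYP-D3(BJ)/def2-SVP in the gas phase, in electronic energy, between the reactant and the product, each at its lowest located minimum. The third entry is a reaction energy of -38.8 kcal/mol at M06-2X/6-31G(d)//B3LYP-D3(BJ)/def2-SVP in the gas phase, in electronic energy, between the reactant and the product, each at its lowest located minimum.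

How far does each single-point barrier stand from the barrier at the level of the optimisation? Going from B3LYP-D3(BJ)/def2-SVP to B3LYP/def2-SVP//B3LYP-D3(BJ)/def2-SVP, in electronic energy in the gas phase, raises the barrier, counted from the reactant at its lowest located minimum, by 3.0 kcal/mol. For the remaining level, going from B3LYP-D3(BJ)/def2-SVP to M06-2X/6-31G(d)//B3LYP-D3(BJ)/def2-SVP, in electronic energy in the gas phase, raises the barrier, counted from the reactant at its lowest located minimum, by 6.2 kcal/mol.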